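In `C[S@+:1]([CH2-:5])[CH2:7][CH2:3]c1ccoc1>>C[S:1][CH3:5].c1cc([CH:3]=[CH2:7])co1`, three bonds have to change: H3-C5 forms, H3-C3 breaks and C7-S1 breaks. As drawn, from left to right, this step is an alpha',beta elimination of a free sulfonium ylide over five centres, the ylide carbon taking the beta hydrogen, giving an alkene and a sulfide. Now read the reactant. S1 carries a methyl group, C5 and C7, with a formal positive charge on S1 and a formal negative charge on C5. C7 is joined to C3, and C3 holds H3 and the furan ring.

A sceptic wants two things settled. Does H3 travel from C3 to C5 while S1 is still attached to C7, or does one event finish before the next begins? And how far has each bond come at the saddle point? The starting geometry has H3-C3 at 1.11 Å at the reactant end of the path and C7-S1 at 1.91 Å. A saddle point with a single imaginary frequency of 611i cm-1 shows lengths of 1.66 Å for H3-C5 and 1.25 Å for H3-C3 and 2.25 Å for C7-S1 at the transition state.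

Lengths alone leave the progress of each bond open. By bond order is meant the Wiberg bond order in the IAO basis, by charge the IAO charge, at B3LYP-D3(BJ)/def2-SVP. H3-C5 stands at 30% of its change in bond order at the transition state, and H3-C3 stands at 31% of its change in bond order. For the bond to sulfur, C7-S1 stands at 37% of its change in bond order. This is an early transition state.

How many stages does the path have? The path has a single stage, and along the path H3-C3 and H3-C5 change together. The same question for the bond to sulfur has this answer: along the path H3-C3 and C7-S1 change together.

What becomes of the formal charges? S1 holds 0.73 e on S1 at the reactant end of the path and then 0.50 e on S1 at the transition state. For the ylide carbon, the pair is -0.81 e on C5 at the reactant end of the path and -0.65 e on C5 at the transition state.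

Only the energy remains to be asked about. Unless something else is named, an energy here is an electronic energy at ωB97M-V/def2-TZVP on geometries from B3LYP-D3(BJ)/def2-SVP in the gas phase, and a barrier is counted from the reactant at its lowest located minimum. How high is the saddle point? The calculation gives a barrier in electronic energy above the reactant at its lowest located minimum at ωB97M-V/def2-TZVP//B3LYP-D3(BJ)/def2-SVP in the gas phase that comes to 17.8 kcal/mol. And where does the step end? The products `CSC` and `C=Cc1ccoc1` lie at a reaction energy in electronic energy between the separate, relaxed molecules of the two sides at ωB97M-V/def2-TZVP//B3LYP-D3(BJ)/def2-SVP in the gas phase that comes to -30.5 kcal/mol.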